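`CC(=O)/[CH:1]=[N+:7](/C)[O-:8].CO/[CH:5]=[CH:4]/C>>CO[C@H:5]1[C@H:1](C(C)=O)[N:7](C)[O:8][C@@H:4]1C`

`CC(=O)/[CH:1]=[N+:7](/C)[O-:8].C/[CH:4]=[CH:5]/CO>>CC(=O)[C@H:1]1[N:7](C)[O:8][C@@H:4](C)[C@@H:5]1CO`

As drawn, from left to right, either reaction is a 1,3-dipolar cycloaddition of a nitrone to an alkene.

The single change sits on the alkene: the methoxy member has a methoxy group on C5, its oxygen bonded straight to that carbon, and the hydroxymethyl member has a hydroxymethyl group on C5, with a methylene carbon between C5 and the hydroxyl. C5 is one of the reacting atoms, and it takes on a new bond. The nitrone is the same molecule in both members: C1 carries an acetyl group and one hydrogen and is double bonded to N7, N7 carries a methyl group and a formal positive charge, and O8 on N7 carries the formal negative charge. The alkene has a trans double bond between C5 and C4, and C4 carries a methyl group. Two bonds form: C1-C5 is a new bond, and O8-C4 is a new bond. None breaks as drawn. C1-N7 drops to a single bond, and C5-C4 drops to a single bond. Each product is a neutral five-membered ring of O8, N7, C1, C5 and C4, an isoxazolidine, with a methyl group on N7, the acetyl group on C1 and a methyl group on C4.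

Both members' barriers are counted from the separated molecules; a gap is called only where it is larger than 1.0 kcal/mol; all barriers here are electronic energies in the gas phase; both levels use one set of geometries, optimised at B3LYP-D3(BJ)/def2-SVP. At B3LYP/def2-SVP the barrier is 20.4 kcal/mol for the methoxy member and 17.3 kcal/mol for the hydroxymethyl member, a gap of 3.1 kcal/mol with the hydroxymethyl member as the lower. The methoxy member's barrier stands at 10.4 kcal/mol and the hydroxymethyl member's at 6.6 kcal/mol at B3LYP-D3(BJ)/def2-SVP; the hydroxymethyl member's is the lower by 3.8 kcal/mol. Between B3LYP/def2-SVP and B3LYP-D3(BJ)/def2-SVP the two barriers move by -10.0 kcal/mol (the methoxy member) and -10.7 kcal/mol (the hydroxymethyl member); the gap, the hydroxymethyl member's barrier less the methoxy member's, goes from -3.1 kcal/mol to -3.8 kcal/mol: a move of 0.7 kcal/mol. With 348 pairs of 443 reactions of this class counted, a barrier's move has a median size of 8.8 kcal/mol, a gap's move one of 0.5 kcal/mol, and eight of ten gaps move by no more than 0.9 kcal/mol; taken over the 245 pairs whose gap is called at B3LYP/def2-SVP: the same order at B3LYP-D3(BJ)/def2-SVP in 228, the other order in none, too close to call in 17; this pair is among those counted. Should a further pair of this class come up, the gap at B3LYP-D3(BJ)/def2-SVP is estimated as the gap at B3LYP/def2-SVP, plus or minus 0.9 kcal/mol in eight cases of ten; against a gap's 0.5 kcal/mol, a barrier's own median move is 8.8 kcal/mol: twice as much or more; the 0.9 kcal/mol comes from the spread of the gaps' moves and says nothing of the error of either level. Here the gap moves by 0.7 kcal/mol, which is within the allowance of 0.9 kcal/mol; the pair's order holds: the hydroxymethyl member has the lower barrier at B3LYP/def2-SVP and at B3LYP-D3(BJ)/def2-SVP.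

How often such an estimate holds was counted on some computed cases of the class; for further cases it may hold less often.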